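`CC(C)Cc1ccc[n:2]c1.[CH2:3]1[O:1][O:9]1`

The reacting nitrogen N2 is a ring atom of a pyridine, flanked by two ring carbons that each bear a hydrogen, and an isobutyl group stands on the ring carbon next to one of these. In the other reactant, the reacting oxygen O1 is bonded to O9 and to C3. The step as drawn is `CC(C)Cc1ccc[n:2]c1.[CH2:3]1[O:1][O:9]1>>CC(C)Cc1ccc[n+:2]([O-:1])c1.[CH2:3]=[O:9]`. The step drawn here, read from left to right, is an oxidation of a pyridine at nitrogen to its N-oxide by a dioxirane. The left side holds two molecules. One is the pyridine with its isobutyl chain, in which a methylene links the ring to a carbon bearing two methyl groups. The other is the parent dioxirane, a three-membered ring of one methylene carbon and two oxygens joined to each other. The right side also holds two molecules: the oxide of the pyridine, and formaldehyde. In the oxide, N2 carries O1 as a new substituent, with a formal positive charge on N2 and a formal negative charge on O1. The N2-O1 bond forms. O1-O9 breaks and O1-C3 breaks, so O1 passes from the dioxirane to the nitrogen of the pyridine. The remaining pair, C3 and O9, makes up the formaldehyde, and O9-C3 rises to a double bond. The energies are electronic, in the gas phase; reaction energies are differences between the separate, relaxed molecules of the two sides; the two levels differ in how the energy is computed, not in the structures: the geometries are those of B3LYP-D3(BJ)/def2-SVP. The reaction energy of this step is -34.0 kcal/mol at B3LYP/def2-SVP, -34.8 kcal/mol at B3LYP-D3(BJ)/def2-SVP; the shift is -0.8 kcal/mol. Within the class, over 36 counted steps, the median shift is -0.7 kcal/mol and eight of ten fall between -1.3 kcal/mol and -0.3 kcal/mol; among those counted, this step lies inside that span. For a further step in this class, take 0.7 kcal/mol off the value at B3LYP/def2-SVP, and the result estimates that step's reaction energy at B3LYP-D3(BJ)/def2-SVP, allowing 0.6 kcal/mol, as far as that span reaches from the median; what the margin covers is the shift's spread among the counted steps, not the error of either level; the margin, 0.6 kcal/mol, is more than half of the median's 0.7 kcal/mol: the rule tells which way the reaction energy shifts rather than by how much. This step by the rule: -34.0 kcal/mol less 0.7 kcal/mol comes to -34.7 kcal/mol; the calculation at B3LYP-D3(BJ)/def2-SVP has -34.8 kcal/mol, 0.1 kcal/mol away, inside the margin; without the median shift the two values lie 0.8 kcal/mol apart.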